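On the reacting atoms of `N[C:7]1=[C:4](O)[C:1](=[O:5])[CH2:8]O1>>N[C:7]1([C:4](O)=[C:1]=[O:5])O[CH2:8]1` sit an amino group at C7, a hydroxyl group at C4, the carbonyl oxygen O5 at C1, and two hydrogens at the methylene carbon C8. A class means here the same pattern of bonds that form, break or change their order, between the same elements; its members are steps of two public data sets, computed anew. The reactant is a five-membered ring of four carbons and one oxygen. Read round from C7, the ring runs through C4, C1 and C8 to the unlabelled ring oxygen, which is bonded back to C7. C7 and C4 share the ring's carbon-carbon double bond. C7 bears two atoms other than carbon, the amino nitrogen and the ring oxygen, and C4 bears the oxygen of its hydroxyl group. C1 is a ketone carbon between C4 and C8. C8 is the one saturated carbon of the ring, bonded to C1, the ring oxygen and its two hydrogens. Reactant and product are neutral isomers as drawn, and the step is a rearrangement within one molecule. The C8-C1 bond breaks and the new bond C8-C7 forms, while C8 keeps its bond to the ring oxygen. C7-C4 drops to a single bond, and C4-C1 rises to a double bond. C1-O5 is drawn double on both sides of the arrow. At the saddle point, C7, C4, C1 and C8 form a ring of four reacting atoms, and C1-O5 lies outside it. New in the product is a three-membered ring of C7, C8 and the oxygen, with the amino group on C7, and a ketene unit in which C1 bears double bonds to C4 and O5, with the hydroxyl group on C4. The geometries come from B3LYP-D3(BJ)/def2-SVP; the barriers, electronic energies in the gas phase, count from the minimum at the reactant end of the path. At B3LYP/def2-SVP this step's barrier is 79.3 kcal/mol, at B3LYP-D3(BJ)/def2-SVP 79.4 kcal/mol: a move by +0.1 kcal/mol. Among the 808 steps of its class computed alike the median move is -0.4 kcal/mol; between -1.4 kcal/mol and +0.4 kcal/mol lie eight of ten: this step lies inside that span. The class's median move, -0.4 kcal/mol, is small: what counts on a next step of this class computed alike is the allowance: the barrier at B3LYP/def2-SVP with the median added came within 1.0 kcal/mol of the barrier at B3LYP-D3(BJ)/def2-SVP in eight of ten or more of these steps. This step's own sum, 78.9 kcal/mol, misses its barrier at B3LYP-D3(BJ)/def2-SVP by 0.5 kcal/mol: within the allowance; taken as it is, the barrier at B3LYP/def2-SVP misses that at B3LYP-D3(BJ)/def2-SVP by 0.1 kcal/mol; this step is one of the 808 steps counted.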